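One substituent sits on the reacting chain of `C[Si](C)(C)O[C:2](/[CH:3]=[CH:1]\[CH:6]=[CH2:5])=[CH2:8]>>C[Si](C)(C)O[C:2]1=[CH:3][CH:1]=[CH:6][CH2:5][CH2:8]1`: a trimethylsilyloxy group, bound through its oxygen to C2. The step drawn here, read from left to right, is a 6 pi electrocyclic ring closure.

What is the reactant? It is an open chain of six carbons, running C8, C2, C3, C1, C6, C5, with three double bonds and two single bonds in alternation. C2-C8, C1-C3 and C5-C6 are drawn double; C3-C2 and C6-C1 are drawn single.

What do the chain atoms bear? Both ends, C5 and C8, are unsubstituted methylene groups. C3, C1 and C6 each carry one hydrogen. C2 carries no hydrogen, and its third partner is the oxygen. The central double bond, C1-C3, is drawn cis, with C2 and C6 on the same side of it.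

Which bonds change? The two chain ends join: C5-C8 forms, the one new bond of the step, and it closes the ring. C2-C8 drops to a single bond, C1-C3 drops to a single bond, and C5-C6 drops to a single bond. C3-C2 rises to a double bond, and C6-C1 rises to a double bond. No bond breaks, and no hydrogen moves.

What does the product hold that the reactant lacks? The product, `C[Si](C)(C)OC1=CC=CCC1`, is a six-membered carbon ring with two conjugated double bonds in it. The former chain ends are now neighbouring ring methylene groups, and the trimethylsilyloxy group now stands on a carbon of a ring double bond.

Both barriers are electronic energies in the gas phase, counted from the reactant at its lowest located minimum, on geometries from B3LYP-D3(BJ)/def2-SVP. This step's barrier is 28.5 kcal/mol at B3LYP-D3(BJ)/def2-SVP and 29.0 kcal/mol at B3LYP-D3(BJ)/def2-TZVP: it moves by +0.5 kcal/mol. For that change the class's median is +0.6 kcal/mol over 171 steps computed alike; eight of ten lie between +0.1 kcal/mol and +1.0 kcal/mol; this step lies inside that span. Add the class's median to a barrier at B3LYP-D3(BJ)/def2-SVP: in eight of ten or more of these steps the sum lay within 0.5 kcal/mol of the barrier at B3LYP-D3(BJ)/def2-TZVP; on a next step of the class allow for as much. This step's own sum, 29.1 kcal/mol, misses its barrier at B3LYP-D3(BJ)/def2-TZVP by 0.1 kcal/mol: within the allowance; taken as it is, the barrier at B3LYP-D3(BJ)/def2-SVP misses that at B3LYP-D3(BJ)/def2-TZVP by 0.5 kcal/mol; this step is one of the 171 steps counted.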